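How high is the barrier for this turn? Start with the drawing: `c1[cH:4][c:10]([c:1](-[c:5]2[cH:6]cccc2)cc1)-[c:8]1[cH:7]sc([c:11]1[C:12](=O)[O:2]CC)NC(=O)c1ccccc1C(=O)O`. You are looking at a thiophene ring. It holds an ethyl ester on C11, joined through C12-C11, and C8 sits next to that carbon. On the carbon between C11 and sulfur hangs an amide arm, and that arm ends in a benzene ring carrying a carboxylic acid. Energies and structures were produced by OrbMol v2, a neural network potential. At C8 the thiophene holds a benzene ring through C8-C10, and that ring carries a phenyl group through C1-C5. What happens here is the passage of two joined aromatic rings through one plane. Each end of the bond has ring neighbours on both sides, and you read those atoms first. Around C8-C10, C1 bears an aryl ring, C4 bears a hydrogen, C11 bears an acyl carbon and C7 bears a hydrogen. The drawing leaves several things open: which edge passes which, how far the rings approach a common plane, and what else moves along. Which way do the edges pass? At the transition state C11 faces C4 and C7 faces C1. Is there another way? A second flat form, C11 beside C1, was left out. How far do the rings come round? At the saddle point the angle between the two ring planes comes to 11°; it is about 75° before the turn and about 70° after the turn. The dihedral angle C11-C8-C10-C1 is 164° at the saddle point. Now look at the contacts on each side of the axis. At the transition state, where C11 meets C4, O2···H4 is down to 2.12 Å. Where C7 passes C1, H7···C5 closes to 2.29 Å at the transition state. What else moves along? C12-C11 turns as well on the way, and the group joined through C1-C5 turns as well. What does the passage cost? The measure is gas-phase electronic energy, from the first minimum. The turn passes over a 14.9 kcal/mol barrier. The barrier rests on one starting conformer. And how do the two ends compare? End minus start is 0.5 kcal/mol, too little to call one the lower. The potential was fitted to ωB97M-V/def2-TZVPD.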